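A: In `C/[C:1]([CH3:3])=[CH:7]/[CH-:10][N+:4]#[C:5]c1cccc([N+](=O)[O-])c1>>C[C:1](=[CH2:3])/[CH:7]=[CH:10]\[N:4]=[CH:5]\c1cccc([N+](=O)[O-])c1`, H3-C5 forms and H3-C3 breaks. H3 leaves the methyl carbon C3 and ends up on C5, the carbon that carries the nitrophenyl ring.

B: Those are the two bonds drawn as made and broken. What happens along the chain between C3 and C5?

A: C3-C1 rises to a double bond, C7-C10 rises to a double bond, C1-C7 drops to a single bond, and N4-C5 drops from a triple to a double bond. Counted from C3 through C1, C7, C10 and N4 to C5, the chain has six atoms. The reactant has a formal negative charge on C10 and a formal positive charge on N4, and both atoms are neutral in the product. The nitro group is drawn alike on both sides.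

B: How do we name the step?

A: The step drawn here, read from left to right, is a [1,6] shift of hydrogen from a methyl group, cis to the dipole on the far carbon of the vinyl group, to the nitrile carbon of a C-vinyl nitrile ylide, giving a 2-azatriene.

B: Which structures are the energies based on?

A: The saddle point and the minima on both sides were optimised at B3LYP-D3(BJ)/def2-SVP, in gas phase. Every other level is a single point on those structures.

B: Then two things are open. How high is the barrier at each level, and how far does each value lie from the one at the geometry's own level?

A: Unless something else is named, barriers are counted from the reactant at its lowest located minimum and given in electronic energy, in the gas phase, at B3LYP-D3(BJ)/def2-SVP. For the passage of H3 from C3 to C5, the calculation gives a barrier of 12.5 kcal/mol above the reactant at its lowest located minimum, in electronic energy at B3LYP-D3(BJ)/def2-SVP in the gas phase.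

B: What about M06-2X/6-31G(d)?

A: That single point yields a barrier of 15.1 kcal/mol above the reactant at its lowest located minimum, in electronic energy at M06-2X/6-31G(d)//B3LYP-D3(BJ)/def2-SVP in the gas phase.

B: And M06-2X/6-311+G(d,p)?

A: Here the saddle point comes out with a barrier of 15.9 kcal/mol above the reactant at its lowest located minimum, in electronic energy at M06-2X/6-311+G(d,p)//B3LYP-D3(BJ)/def2-SVP in the gas phase.

B: And PBE0-D3(BJ)/def2-TZVP?

A: That single point returns a barrier of 12.3 kcal/mol above the reactant at its lowest located minimum, in electronic energy at PBE0-D3(BJ)/def2-TZVP//B3LYP-D3(BJ)/def2-SVP in the gas phase.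

B: What separates the product from the reactant?

A: On the geometry's own terms, the step has a -25.1 kcal/mol reaction energy between the reactant and the product, each at its lowest located minimum, in electronic energy at B3LYP-D3(BJ)/def2-SVP in the gas phase. The next two single points show a -27.6 kcal/mol reaction energy between the reactant and the product, each at its lowest located minimum, in electronic energy at M06-2X/6-31G(d)//B3LYP-D3(BJ)/def2-SVP in the gas phase and a -27.3 kcal/mol reaction energy between the reactant and the product, each at its lowest located minimum, in electronic energy at M06-2X/6-311+G(d,p)//B3LYP-D3(BJ)/def2-SVP in the gas phase. Then comes a -25.1 kcal/mol reaction energy between the reactant and the product, each at its lowest located minimum, in electronic energy at PBE0-D3(BJ)/def2-TZVP//B3LYP-D3(BJ)/def2-SVP in the gas phase.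

B: Back to the barrier. How does each single point stand against the geometry's own level, taken in the same order?

A: From B3LYP-D3(BJ)/def2-SVP to M06-2X/6-31G(d)//B3LYP-D3(BJ)/def2-SVP the barrier, counted from the reactant at its lowest located minimum, rises by 2.6 kcal/mol; both barriers are in electronic energy in the gas phase.

B: And the next level?

A: From B3LYP-D3(BJ)/def2-SVP to M06-2X/6-311+G(d,p)//B3LYP-D3(BJ)/def2-SVP the barrier, counted from the reactant at its lowest located minimum, rises by 3.4 kcal/mol; both barriers are in electronic energy in the gas phase.

B: And the last one?

A: From B3LYP-D3(BJ)/def2-SVP to PBE0-D3(BJ)/def2-TZVP//B3LYP-D3(BJ)/def2-SVP the barrier, counted from the reactant at its lowest located minimum, moves by 0.2 kcal/mol: the two values count as about the same; both barriers are in electronic energy in the gas phase.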